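The groups on and next to the reacting atoms can be read straight off the drawing, `CO[c:1]1c(=O)o[cH:3][cH:5][cH:6]1.C[C:2]#[CH:4]>>CO[C@:1]12C(=O)O[C@H:3]([CH:5]=[CH:6]1)[CH:4]=[C:2]2C`: C1 carries a methoxy group and has the lactone carbonyl carbon as a ring neighbour, C3 carries one hydrogen and is bonded to the ring oxygen, C2 carries a methyl group, and C4 carries one hydrogen.

The step drawn here, read from left to right, is a Diels-Alder reaction of a 2-pyrone with an alkyne.

On the left stand two molecules. The pyrone `CO[c:1]1[cH:6][cH:5][cH:3]oc1=O` is a six-membered ring made of C1, the carbonyl carbon, the ring oxygen, C3, C5 and C6. The alkyne `[CH:4]#[C:2]C` is propyne, with C2 and C4 as its triply bonded carbons.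

On the right stands one molecule, the bicyclic lactone `CO[C@:1]12[CH:6]=[CH:5][C@H:3]([CH:4]=[C:2]1C)OC2=O`. C1 and C3 are its bridgeheads, both drawn as stereocentres, and three bridges link them: the carbonyl carbon with the ring oxygen, C6 with C5, and C2 with C4.

The new bonds are C1-C2 and C3-C4. No pair of atoms loses its connection; what disappears is multiple bonding. C1-C6 and C5-C3 each drop to a single bond, C6-C5 rises to a double bond, and C2-C4, triple on the left, is double on the right.

A reaction energy is the difference between the separate, relaxed molecules of the two sides; the geometries come from B3LYP-D3(BJ)/def2-SVP and stay the same at both levels; the energies are electronic, in the gas phase.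

This step's reaction energy is -34.2 kcal/mol at B3LYP-D3(BJ)/def2-SVP and -36.6 kcal/mol at ωB97M-V/def2-TZVP; that is a shift of -2.4 kcal/mol.

In this class, with 389 steps counted, the same change of level shifts the reaction energy by -2.1 kcal/mol in the median, by -3.2 kcal/mol to -1.2 kcal/mol in eight of ten; this step is among those counted and lies inside that span.

On a further step of the class, the class's rule gives that step's reaction energy at ωB97M-V/def2-TZVP as the one at B3LYP-D3(BJ)/def2-SVP less 2.1 kcal/mol, usually to within 1.1 kcal/mol (how far that span reaches from its median); it is the shift's spread that the margin measures: how near either level comes to the true value is another matter.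

Applied to this step, the rule turns -34.2 kcal/mol into -36.3 kcal/mol (less 2.1 kcal/mol); the value computed at ωB97M-V/def2-TZVP is -36.6 kcal/mol, a gap of 0.3 kcal/mol, inside the margin.

How often such an estimate holds was counted on some computed cases of the class; for further cases it may hold less often.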